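`C/[N:4]=[C:9](\N)[CH:2]=[N+:3]=[N-:8]`

One new bond has to be made here: N4-N8 forms. Nothing is cut loose as drawn. The starting material is `C/[N:4]=[C:9](\N)[CH:2]=[N+:3]=[N-:8]`, an open chain. N4 is the imine nitrogen that carries the methyl group. C9 is the carbon next to it and also holds the amino group. C2 is the carbon with one hydrogen, N3 is the positively charged nitrogen in the middle of the diazo unit, and N8 is the negatively charged nitrogen at the end of the chain. The product is `C[n:4]1[n:8][n:3][cH:2][c:9]1N`, a ring of five atoms in which N4 and N8 are neighbours, so the two ends of the chain have been tied to each other. The formal charges on N3 and N8 are gone in the drawn product. At the transition state the reacting atoms form a ring of five atoms as well.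

Three things are open for somebody who wants to follow this closure. How wide is the gap between the two nitrogen ends at the start of the stretch where the bonds change, and what has it cost in energy by then? Where on that stretch does the top of the hill lie? And do the changes come in one go or in separate portions?

Two conventions come in ahead of any number. On bonding, by bond order is meant the Wiberg bond order in the IAO basis. On energies, barriers are counted from the minimum at the reactant end of the path; unless something else is named they are given in electronic energy, in the gas phase, at B3LYP-D3(BJ)/def2-SVP.

Start at the reactant end and look at the distance between the methyl-bearing nitrogen and the terminal diazo nitrogen. In the calculation, at 1% of the stretch of the path in which the bonds change the electronic energy at B3LYP-D3(BJ)/def2-SVP in the gas phase is 5.9 kcal/mol above the minimum at the reactant end of the path, with N4-N8 at 2.62 Å (bond order 0.11).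

The next thing to look for is the top of the hill. On the computed path, the transition state comes at 31% of the stretch of the path in which the bonds change, and judged by how far the bond changes have come, the transition state is early. The height of that hill comes out as an 8.1 kcal/mol barrier in electronic energy above the minimum at the reactant end of the path at B3LYP-D3(BJ)/def2-SVP in the gas phase. A second functional on the same geometries gives a 10.6 kcal/mol barrier in electronic energy above the minimum at the reactant end of the path at ωB97M-V/def2-TZVP//B3LYP-D3(BJ)/def2-SVP in the gas phase.

What about the way the changes are spread over the path? As for that, along the path the bonds change in one stage. For the new bond itself, N4-N8 reaches half of its change at 60% of the stretch of the path in which the bonds change.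

Now move on toward the product end and look again at the same pair of nitrogen atoms, this time as members of a ring that is closing. There the optimised path shows that at 76% of the stretch of the path in which the bonds change the electronic energy at B3LYP-D3(BJ)/def2-SVP in the gas phase is 1.0 kcal/mol below the minimum at the reactant end of the path, with N4-N8 at 1.69 Å (bond order 0.84).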